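Trust nothing that the drawing cannot show, and begin with the drawing: `COc1cccc([C:3]#[N+:2][O-:9])c1.[CH:5]#[CH:1]>>COc1cccc(-[c:3]2[n:2][o:9][cH:1][cH:5]2)c1`. C3 carries a benzene ring, and that ring bears a methoxy group meta to the point where C3 is attached. C3 is joined to N2 by a triple bond as drawn. N2 carries the formal positive charge, and O9, bonded to N2, carries the formal negative charge. Neither N2 nor O9 bears any other group. In the other partner, C5 and C1 are joined to each other by a triple bond, each holds one hydrogen, and no substituent sits on either.

Now compare the two sides of the arrow. The product holds a ring of five atoms, made of C3, N2, O9, C1 and C5, and the benzene ring stays on C3. Two bonds form: C3-C5 and O9-C1. The chain of C3, N2 and O9 thus has its two ends tied to the two carbons of the other partner. C5-C1 and C3-N2 are drawn triple on the left and lie inside the new aromatic ring on the right. Both formal charges are gone from the product as drawn. The arrow shows the two ends and nothing of what lies between them.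

As drawn, from left to right, this step is a 1,3-dipolar cycloaddition of a nitrile oxide to an alkyne.

For the numbers that now come, here the level is B3LYP-D3(BJ)/def2-SVP in the gas phase, energies are told in electronic energy and a barrier is measured from the complex of the two partners, save where something else is named. Likewise, bond orders are Wiberg bond orders in the IAO basis and charges are IAO charges.

How far apart are C3 and C5, and O9 and C1, at the earliest point worth checking? Once 1% of the stretch of the path in which the bonds change lies behind, the electronic energy at B3LYP-D3(BJ)/def2-SVP in the gas phase has come to 11.2 kcal/mol above the complex of the two partners; C3-C5 measures 2.51 Å (bond order 0.07), O9-C1 measures 2.55 Å (0.06).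

Where does the transition state lie? 24% of the stretch of the path in which the bonds change lies before the transition state. Is that early or late, and by what yardstick? Early or late is judged here by the bond orders: on average the two forming bonds have come 19% of their way at the transition state (early under 40%, late over 60%), which makes it early; the place on the way, in per cent of the stretch, is a second measure. How high does the transition state stand? The calculation gives a 15.7 kcal/mol barrier above the complex of the two partners, in electronic energy at B3LYP-D3(BJ)/def2-SVP in the gas phase. Beside that stands an 18.3 kcal/mol barrier above the complex of the two partners, in electronic energy at ωB97M-V/def2-TZVP//B3LYP-D3(BJ)/def2-SVP in the gas phase. The path runs in one stage.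

C3-C5 and O9-C1 are the bonds to test again: what do they measure at the next point? Once 49% of the stretch of the path in which the bonds change lies behind, the electronic energy at B3LYP-D3(BJ)/def2-SVP in the gas phase has come to 3.7 kcal/mol above the complex of the two partners; C3-C5 measures 1.89 Å (bond order 0.69), O9-C1 measures 2.11 Å (0.50).

From the point at 49% of that stretch the energy has 81.0 kcal/mol yet to fall to the minimum at the product end of the path. The step has a -77.3 kcal/mol reaction energy between the minima at the two ends of the path, in electronic energy at B3LYP-D3(BJ)/def2-SVP in the gas phase.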